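Look at the reaction as drawn, `[H]/N=[CH:2]\[C:4](=C)C.N[NH2:7]>>C=[CH:4]C.[H]/N=[CH:2]\[NH:7]N`, and start with what sits at the reacting atoms: C4 bears a methyl group and a double bond to a methylene end, C2 bears one hydrogen and a double bond to a nitrogen with its own hydrogen, and N7 bears H7, a second hydrogen and an amino group. In this step, as in every member of its class, a carbon-hydrogen bond forms, a carbon-nitrogen bond forms, a carbon-carbon bond breaks and a hydrogen-nitrogen bond breaks; the members are steps that start from two molecules, all from a public data set and recomputed here. The class takes in which changing bonds share an atom and leaves out all else in a structure; in size the members go up to 10 non-hydrogen atoms. So what are the two molecules? One is an imine, with its carbon C2 joined straight to C4, the central carbon of an alkene unit. The other is hydrazine, and you can take either of its two nitrogens as N7. Which bonds change, then? Follow the hydrogen: N7-H7 breaks and C4-H7 forms. Now follow the imine carbon: C4-C2 breaks and C2-N7 forms. Where do these atoms meet? At the saddle point C2, C4, H7 and N7 form a ring of four atoms. What is new in the products? C4 now bears the former H7, and that product is propene. C2 now bears N7, and that product has a new carbon-nitrogen bond from the imine carbon to the hydrazine unit. Gas phase, electronic energies, barriers from the separated molecules; the geometries come from B3LYP-D3(BJ)/def2-SVP. +0.6 kcal/mol: by so much this step's barrier moves from M06-2X/def2-TZVP, 77.0 kcal/mol, to ωB97M-V/def2-TZVP, 77.6 kcal/mol. The class's own record, 90 steps computed alike: a median move of +0.6 kcal/mol, eight of ten from +0.1 kcal/mol to +1.1 kcal/mol: this step lies inside that span. Take the barrier at M06-2X/def2-TZVP of a next step computed alike and add the median of its class; the barrier at ωB97M-V/def2-TZVP should lie within 0.5 kcal/mol of that: it held in eight of ten or more of these steps. Left as it stands, this step's 77.0 kcal/mol at M06-2X/def2-TZVP lies 0.6 kcal/mol from its barrier at ωB97M-V/def2-TZVP; adding the median gives 77.6 kcal/mol and leaves 0.0 kcal/mol: within the allowance. The 90 steps counted include this step.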